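In the reactant `C=[C:3]1[N:5](C)[C:1](=O)[CH:2]1N` the carbonyl oxygen sits on C1, an amino group and one hydrogen sit on C2, an exocyclic methylene sits on C3, and a methyl group sits on N5. The ring of this molecule has four atoms, linked in the sequence C1, C2, C3, N5 and back to C1. C1 and N5 make up the amide link of the lactam, and C3, the ring carbon of the exocyclic double bond, stands between N5 and C2. C2 is the one saturated carbon of the ring. The step as drawn is `C=[C:3]1[N:5](C)[C:1](=O)[CH:2]1N>>N[CH:2]=[C:1]=O.C=[C:3]=[N:5]C`. By its class are meant the steps of two public data sets, computed anew, that share its pattern of bonds formed, broken and changed in order between the same elements.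

One molecule gives two, and the step takes no further partner. Two ring bonds break, C2-C3 and N5-C1, and these two share no atom. No new bond forms between separate atoms. The remaining ring bonds are the ones that change in order: C2-C1 rises to a double bond, and N5-C3 rises to a double bond. At the saddle point the reacting atoms C1, C2, C3 and N5 form a ring of four atoms. The carbonyl double bond and the exocyclic double bond stand outside the list of changing bonds, as do the amino and methyl groups. Each fragment has four heavy atoms. One is `N[CH:2]=[C:1]=O`, an amino-substituted ketene, in which C1 bears two double bonds, to oxygen and to C2. The other is `C=[C:3]=[N:5]C`, a ketenimine, in which C3 bears two double bonds, to the methylene carbon and to N5.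

Geometries from B3LYP-D3(BJ)/def2-SVP; on them electronic energies in the gas phase, barriers from the minimum at the reactant end of the path. 68.6 kcal/mol at B3LYP/def2-SVP, 68.9 kcal/mol at B3LYP-D3(BJ)/def2-SVP: this step's barrier moves by +0.3 kcal/mol between the two. In its class, 85 steps computed alike, the same change comes to -0.5 kcal/mol in the median and to between -0.8 kcal/mol and +0.1 kcal/mol in eight of ten: this step lies over the upper end of that span. Between B3LYP/def2-SVP and B3LYP-D3(BJ)/def2-SVP the class's median move is small, -0.5 kcal/mol: on a next step of this class computed alike it is the allowance that counts: 0.6 kcal/mol around the barrier at B3LYP/def2-SVP with the median added, as in eight of ten or more of these steps. On this step itself 68.6 kcal/mol with the median added gives 68.1 kcal/mol, 0.8 kcal/mol from the 68.9 kcal/mol at B3LYP-D3(BJ)/def2-SVP: outside that allowance; taken as it is, the barrier at B3LYP/def2-SVP misses that at B3LYP-D3(BJ)/def2-SVP by 0.3 kcal/mol; this step is one of the 85 steps counted. This step's barrier is better taken from ωB97M-V/def2-TZVP, which on the same geometries gives 76.0 kcal/mol.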